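How high is the barrier for this step? The answer begins with the drawing: `[CuH:3]<-1(<-[CH:1](=[CH2:4]1)[C@@H](c1cc(ccc1)OC)CC(c1ccc(cc1)OC)=O)(<-[P](C)(C)C)<-[P](C)(C)C>>[Cu:3]([CH2:4][CH2:1][C@@H](c1cccc(c1)OC)CC(c1ccc(OC)cc1)=O)(<-[P](C)(C)C)<-[P](C)(C)C`. In kind, the step is an insertion of an alkene into a copper-hydrogen bond that leaves copper on the end carbon. On the metal, Cu3 carries the hydride H3 and holds the alkene side-on through C1 and C4. The ligands on Cu3 at the start include two trimethylphosphine ligands. The alkene is a terminal one: C4 is a methylene group, and C1 bears a stereogenic carbon. That carbon carries a methoxyphenyl ring and a chain that ends in a ketone, itself bonded to another methoxyphenyl ring. By the drawing, C1-H3 forms, and Cu3-H3 and Cu3-C1 break. Three questions remain open in the drawing. Which carbon of the alkene receives H3? The direction of addition was set by the drawing and not found by the calculation, and the direction with Cu3 on C1 is not covered here. Does the hydride attack another group of the molecule before the alkene? Whether the hydride would take another group of the molecule first was not examined. Which spin state applies along the path? All three points were computed as singlets. Energies and coordinates stem from a neural network potential named OrbMol v2; the potential was trained to reproduce ωB97M-V/def2-TZVPD, and geometries and energies carry a correction from a small network, which learned at that level from related steps but from none that leave copper on the end carbon. How far has H3 travelled at the transition state? Cu3-H3 is 1.59 Å before the step and 1.61 Å at the saddle, and C1-H3 is 1.68 Å at the saddle point. What do the carbon atoms of the alkene do meanwhile? Before the step Cu3-C1 is 2.21 Å, at the saddle point 2.13 Å, and C1-C4 is 1.36 Å before the step and 1.42 Å in the transition state. Bond lengths at the end are not given, as too few were checked. Gas-phase electronic energy is meant, measured from the first minimum. The path from the hydride complex to the alkyl copper complex crosses a saddle point 8.8 kcal/mol above the start. One starting conformer lies behind the barrier. The step ends 18.6 kcal/mol below its start. The electronic energies include no zero-point energy, while a hydrogen moves in this step.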